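What do the drawn structures say before any energy is asked for? In the reactant `O=[N+]([O-])[C@H:5]([CH2:1][CH:8]=[CH2:3])[CH:7]=[CH2:6]` the carbon C5 carries the nitro group, a hydrogen, the vinyl group made of C7 and C6, and the methylene C1. Behind C1 stands the other vinyl group, C8 and C3. The nitro group therefore sits directly on one of the reacting atoms, and every other reacting atom bears only hydrogen and carbon.

Which bonds have to change to reach `O=[N+]([O-])/[CH:5]=[CH:7]\[CH2:6][CH2:3][CH:8]=[CH2:1]`? C3-C6 forms between the two terminal methylene carbons, and C1-C5 breaks. C8-C1 rises to a double bond and C5-C7 rises to a double bond, while C3-C8 drops to a single bond and C7-C6 drops to a single bond. In the product the nitro group stands on an alkene carbon, C5, which is joined by a double bond to C7.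

What shape does the saddle point take? In the optimised transition state the reacting atoms form a ring of six atoms, a chair. That geometry, like those of the minima on both sides, was found at B3LYP-D3(BJ)/def2-SVP, and each other level named below is a single point on these structures.

How high is the barrier, and how far does the number depend on the level that is named with it? A convention has to come before any energy: unless something else is named, an energy here is an electronic energy at B3LYP-D3(BJ)/def2-SVP in the gas phase, and a barrier is counted from the reactant at its lowest located minimum. At the geometry's own level the calculation finds a barrier of 30.5 kcal/mol in electronic energy above the reactant at its lowest located minimum at B3LYP-D3(BJ)/def2-SVP in the gas phase. What separates the two sides in energy? The computed answer is a 0.5 kcal/mol reaction energy in electronic energy between the separate, relaxed molecules of the two sides at B3LYP-D3(BJ)/def2-SVP in the gas phase.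

What does the next level say of the same saddle point? The single points yield a barrier of 35.1 kcal/mol in electronic energy above the reactant at its lowest located minimum at M06-2X/6-311+G(d,p)//B3LYP-D3(BJ)/def2-SVP in the gas phase. As for the shift, set against B3LYP-D3(BJ)/def2-SVP, M06-2X/6-311+G(d,p)//B3LYP-D3(BJ)/def2-SVP raises the barrier, counted from the reactant at its lowest located minimum, by 4.6 kcal/mol, both in electronic energy in the gas phase. Between reactant and product there is a 3.0 kcal/mol reaction energy in electronic energy between the separate, relaxed molecules of the two sides at M06-2X/6-311+G(d,p)//B3LYP-D3(BJ)/def2-SVP in the gas phase.

And the remaining level? For the two sides it has a 1.1 kcal/mol reaction energy in electronic energy between the separate, relaxed molecules of the two sides at ωB97X-D/def2-SVP//B3LYP-D3(BJ)/def2-SVP in the gas phase. For the saddle point it has a barrier of 37.3 kcal/mol in electronic energy above the reactant at its lowest located minimum at ωB97X-D/def2-SVP//B3LYP-D3(BJ)/def2-SVP in the gas phase. Set against B3LYP-D3(BJ)/def2-SVP, ωB97X-D/def2-SVP//B3LYP-D3(BJ)/def2-SVP raises the barrier, counted from the reactant at its lowest located minimum, by 6.9 kcal/mol, both in electronic energy in the gas phase.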